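Start with what sits where in `C[C:8](=O)[O:7]/[C:1](C)=[C:4](/C)[C:2](C(F)(F)F)=[O:3]>>C[C:8](=O)[O:3]/[C:2](C(F)(F)F)=[C:4](/C)[C:1](C)=[O:7]`. On the left, C1 carries a methyl group and the oxygen O7, and O7 carries the acetyl group through its carbon C8. C1 is double-bonded to C4, which carries a second methyl group. Next to C4 stands C2, which carries the trifluoromethyl group and the ketone oxygen O3. On the right, the acetyl group sits on O3, so O3-C8 forms and O7-C8 breaks. In the backbone, C1-O7 rises to a double bond and C4-C1 drops to a single bond, while C2-C4 rises to a double bond and O3-C2 drops to a single bond.

The step drawn here, read from left to right, is a 1,5-shift of an acyl group between the two oxygens of an enol ester of a 1,3-dicarbonyl compound.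

Two questions stand open at the bench: how high the climb is and where the step ends. The forecaster reasoned that the trifluoromethyl group would drain electron density from the carbonyl and weaken O3 as a nucleophile. It judged O7 a reasonable leaving group. The forecaster expected the charge on O7 to spread into the developing enone. The forecaster assumed that an acyl transfer between two oxygens in the gas phase would need considerable charge separation, and it guessed its barrier from that. The forecaster reasoned that a carbonyl directly on a trifluoromethyl group would be a poor carbonyl. It expected a gain from turning that carbonyl into an enol ester carbon and forming an ordinary methyl ketone. The forecaster concluded that the step should run downhill.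

Now the ground rules: here the level is ωB97M-V/def2-TZVP//B3LYP-D3(BJ)/def2-SVP in the gas phase, energies are told in electronic energy and a barrier is measured from the reactant at its lowest located minimum, save where something else is named. The calculation arrives at a barrier of 14.8 kcal/mol in electronic energy above the reactant at its lowest located minimum at ωB97M-V/def2-TZVP//B3LYP-D3(BJ)/def2-SVP in the gas phase. The blind forecast of 30.0 kcal/mol for the barrier in electronic energy above the reactant at its lowest located minimum at ωB97M-V/def2-TZVP//B3LYP-D3(BJ)/def2-SVP in the gas phase came out 15.2 kcal/mol too high.

That figure is bare electronic energy, and other kinds of energy can be quoted for the same saddle point. Zero-point energy is the vibrational energy that a molecule holds even in its lowest state. With that term included, the step stands at a barrier of 14.5 kcal/mol in electronic energy with zero-point energy above the reactant at its lowest located minimum at ωB97M-V/def2-TZVP//B3LYP-D3(BJ)/def2-SVP in the gas phase. Enthalpy comes next, with a barrier of 13.7 kcal/mol in enthalpy above the reactant at its lowest located minimum at ωB97M-V/def2-TZVP//B3LYP-D3(BJ)/def2-SVP in the gas phase. Harmonic free energy brings a barrier of 16.8 kcal/mol in free energy (harmonic, 1 atm) above the reactant at its lowest located minimum at ωB97M-V/def2-TZVP//B3LYP-D3(BJ)/def2-SVP in the gas phase. Treating the low modes differently brings a barrier of 15.6 kcal/mol in free energy (low modes after Grimme, 1 atm) above the reactant at its lowest located minimum at ωB97M-V/def2-TZVP//B3LYP-D3(BJ)/def2-SVP in the gas phase. A change of standard state brings a barrier of 16.8 kcal/mol in free energy (harmonic, 1 M) above the reactant at its lowest located minimum at ωB97M-V/def2-TZVP//B3LYP-D3(BJ)/def2-SVP in the gas phase and a barrier of 15.6 kcal/mol in free energy (low modes after Grimme, 1 M) above the reactant at its lowest located minimum at ωB97M-V/def2-TZVP//B3LYP-D3(BJ)/def2-SVP in the gas phase.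

Where the count starts is a choice of its own. Starting at the path's own end, the molecule faces a barrier of 15.1 kcal/mol in electronic energy above the minimum at the reactant end of the path at ωB97M-V/def2-TZVP//B3LYP-D3(BJ)/def2-SVP in the gas phase.

Last comes where the step leads. The path closes on a -0.7 kcal/mol reaction energy in electronic energy between the minima at the two ends of the path at ωB97M-V/def2-TZVP//B3LYP-D3(BJ)/def2-SVP in the gas phase. The same path also shows a 0.1 kcal/mol reaction energy in electronic energy between the minima at the two ends of the path at B3LYP-D3(BJ)/def2-SVP in the gas phase. The overall balance stands at a -1.0 kcal/mol reaction energy in electronic energy between the reactant and the product, each at its lowest located minimum at ωB97M-V/def2-TZVP//B3LYP-D3(BJ)/def2-SVP in the gas phase. The blind forecast of -4.0 kcal/mol for the reaction energy in electronic energy between the reactant and the product, each at its lowest located minimum at ωB97M-V/def2-TZVP//B3LYP-D3(BJ)/def2-SVP in the gas phase came out 3.0 kcal/mol too low.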